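In the azide `COC(=O)C[N:5]=[N+:7]=[N-:3]` the substituted nitrogen N5 carries a methylene group that leads on to the methyl ester group, while the terminal nitrogen N3 carries no substituent. In the alkene `CC[C:2](C)=[CH2:9]`, C2 bears a methyl and an ethyl group, and C9 is a bare methylene end. The step as drawn is `COC(=O)C[N:5]=[N+:7]=[N-:3].CC[C:2](C)=[CH2:9]>>CC[C@:2]1(C)[N:3]=[N:7][N:5](CC(=O)OC)[CH2:9]1`.

The step drawn here, read from left to right, is a 1,3-dipolar cycloaddition of an azide to an alkene.

Two bonds form, N5-C9 and N3-C2. C9-C2 drops to a single bond, and N5-N7 drops to a single bond as well. The product `CC[C@@]1(C)CN(CC(=O)OC)N=N1` holds a ring of five atoms.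

From the structures one would expect a slow addition. The forecaster reasoned that the azide would lose its linear delocalization and the alkene its pi bond. It reasoned that neither partner would offer much electronic stabilization in return. The forecaster expected the ring product to be appreciably more stable than the separated reactants. It expected the quaternary center at C2 to cost some energy.

From here on, unless the sentence names something else, read every energy as electronic energy at ωB97M-V/def2-TZVP on geometries from B3LYP-D3(BJ)/def2-SVP in the gas phase and every barrier as measured from the separated molecules. The calculation gives a barrier that comes to 20.7 kcal/mol in electronic energy above the separated molecules at ωB97M-V/def2-TZVP//B3LYP-D3(BJ)/def2-SVP in the gas phase. The blind forecast of 23.0 kcal/mol for the barrier in electronic energy above the separated molecules at ωB97M-V/def2-TZVP//B3LYP-D3(BJ)/def2-SVP in the gas phase lies 2.3 kcal/mol over the calculated value.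

The first move away from the bare electronic energy brings in zero-point motion and yields a barrier that comes to 21.7 kcal/mol in electronic energy with zero-point energy above the separated molecules at ωB97M-V/def2-TZVP//B3LYP-D3(BJ)/def2-SVP in the gas phase. Enthalpy comes next, as a barrier that comes to 21.3 kcal/mol in enthalpy above the separated molecules at ωB97M-V/def2-TZVP//B3LYP-D3(BJ)/def2-SVP in the gas phase. Free energy follows, with a barrier that comes to 34.2 kcal/mol in free energy (harmonic, 1 atm) above the separated molecules at ωB97M-V/def2-TZVP//B3LYP-D3(BJ)/def2-SVP in the gas phase. The treatment of the low modes then appears in a barrier that comes to 35.2 kcal/mol in free energy (low modes after Grimme, 1 atm) above the separated molecules at ωB97M-V/def2-TZVP//B3LYP-D3(BJ)/def2-SVP in the gas phase. A standard state is the reference amount of each species to which a free energy refers: for dissolved molecules, a fixed concentration in place of the fixed pressure of a gas. Referred to that concentration, the harmonic treatment yields a barrier that comes to 32.3 kcal/mol in free energy (harmonic, 1 M) above the separated molecules at ωB97M-V/def2-TZVP//B3LYP-D3(BJ)/def2-SVP in the gas phase. The low-mode treatment on the same footing gives a barrier that comes to 33.3 kcal/mol in free energy (low modes after Grimme, 1 M) above the separated molecules at ωB97M-V/def2-TZVP//B3LYP-D3(BJ)/def2-SVP in the gas phase.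

The next question keeps the geometries and varies the electronic method. The barrier in electronic energy above the separated molecules in the gas phase, always with the saddle point and the minima on both sides as optimised at B3LYP-D3(BJ)/def2-SVP, comes to 13.9 kcal/mol at B3LYP-D3(BJ)/def2-SVP, 21.1 kcal/mol at B3LYP/6-31G(d), 19.9 kcal/mol at M06-2X/6-311+G(d,p) and 20.7 kcal/mol at ωB97M-V/def2-TZVP. From B3LYP-D3(BJ)/def2-SVP to B3LYP/6-31G(d)//B3LYP-D3(BJ)/def2-SVP the barrier, counted from the separated molecules, rises by 7.2 kcal/mol; both barriers are in electronic energy in the gas phase. Likewise, from B3LYP-D3(BJ)/def2-SVP to M06-2X/6-311+G(d,p)//B3LYP-D3(BJ)/def2-SVP the barrier, counted from the separated molecules, rises by 6.0 kcal/mol; both barriers are in electronic energy in the gas phase.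

There remains the place where the step leads. The step ends in a reaction energy of -28.5 kcal/mol in electronic energy between the minima at the two ends of the path at ωB97M-V/def2-TZVP//B3LYP-D3(BJ)/def2-SVP in the gas phase. The path also shows a reaction energy of -23.6 kcal/mol in electronic energy between the minima at the two ends of the path at B3LYP-D3(BJ)/def2-SVP in the gas phase. The step has a reaction energy of -34.0 kcal/mol in electronic energy between the separate, relaxed molecules of the two sides at ωB97M-V/def2-TZVP//B3LYP-D3(BJ)/def2-SVP in the gas phase. The blind forecast of -20.0 kcal/mol for the reaction energy in electronic energy between the separate, relaxed molecules of the two sides at ωB97M-V/def2-TZVP//B3LYP-D3(BJ)/def2-SVP in the gas phase lies 14.0 kcal/mol over the calculated value.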